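What barrier does this step have, and how far does that number differ from level to level?

Let us begin with the drawn reaction: `O=C(C(F)(F)F)[C:7]#[N+:2][S-:5].C[CH:1]=[O:4]>>C[C@H:1]1[C:7](C(=O)C(F)(F)F)=[N:2][S:5][O:4]1`. In the left molecule, C7 carries a carbonyl group, and the carbon of that carbonyl group carries a trifluoromethyl group. C7 is triply bonded to N2, which has a positive formal charge. N2 is bonded to S5, which has a negative formal charge. In the second molecule, C1 carries a methyl group and a hydrogen, and it is double-bonded to O4.

Two bonds form, C7-C1 and S5-O4, and the atoms C1, C7, N2, S5 and O4 make up the five-membered ring of the product. C1-O4 drops to a single bond, and C7-N2 is drawn as a double bond in the product.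

As drawn, from left to right, this step is a 1,3-dipolar cycloaddition of a nitrile sulfide to a carbonyl group. This way round is computed here as a rival to the other one; whether partners of these two kinds take it in an experiment is not said here.

The saddle point and the minima on both sides were optimised at B3LYP-D3(BJ)/def2-SVP. Every other level below is a single point on those structures. How high is the barrier, what is the reaction energy, and what do both come to at each of the other levels?

A word on the counting: barriers are counted from the separated molecules; unless something else is named they are given in electronic energy, in the gas phase, at B3LYP-D3(BJ)/def2-SVP. The calculation finds an 11.2 kcal/mol barrier in electronic energy above the separated molecules at B3LYP-D3(BJ)/def2-SVP in the gas phase. For the whole step it has a -21.8 kcal/mol reaction energy in electronic energy between the separate, relaxed molecules of the two sides at B3LYP-D3(BJ)/def2-SVP in the gas phase.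

Take the basis set next. One further level differs from the level of the optimisation in its basis set alone. Here the step has a 10.9 kcal/mol barrier in electronic energy above the separated molecules at B3LYP-D3(BJ)/6-31G(d)//B3LYP-D3(BJ)/def2-SVP in the gas phase. Its reaction energy comes out as a -23.8 kcal/mol reaction energy in electronic energy between the separate, relaxed molecules of the two sides at B3LYP-D3(BJ)/6-31G(d)//B3LYP-D3(BJ)/def2-SVP in the gas phase. Set against B3LYP-D3(BJ)/def2-SVP, B3LYP-D3(BJ)/6-31G(d)//B3LYP-D3(BJ)/def2-SVP moves the barrier, counted from the separated molecules, by 0.3 kcal/mol, which counts as about the same, both in electronic energy in the gas phase.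

The two remaining levels differ from the level of the optimisation in functional and in basis set alike. On the same geometries, the next level gives a 15.3 kcal/mol barrier in electronic energy above the separated molecules at M06-2X/6-311+G(d,p)//B3LYP-D3(BJ)/def2-SVP in the gas phase. For the whole step there is a -26.8 kcal/mol reaction energy in electronic energy between the separate, relaxed molecules of the two sides at M06-2X/6-311+G(d,p)//B3LYP-D3(BJ)/def2-SVP in the gas phase. Set against B3LYP-D3(BJ)/def2-SVP, M06-2X/6-311+G(d,p)//B3LYP-D3(BJ)/def2-SVP raises the barrier, counted from the separated molecules, by 4.1 kcal/mol, both in electronic energy in the gas phase.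

That leaves the last level. With it the step has a 16.7 kcal/mol barrier in electronic energy above the separated molecules at ωB97X-D/def2-TZVP//B3LYP-D3(BJ)/def2-SVP in the gas phase. The reaction energy stands at a -29.6 kcal/mol reaction energy in electronic energy between the separate, relaxed molecules of the two sides at ωB97X-D/def2-TZVP//B3LYP-D3(BJ)/def2-SVP in the gas phase. Set against B3LYP-D3(BJ)/def2-SVP, ωB97X-D/def2-TZVP//B3LYP-D3(BJ)/def2-SVP raises the barrier, counted from the separated molecules, by 5.5 kcal/mol, both in electronic energy in the gas phase.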